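In the reaction as drawn, `CC(=O)[C:8]#[N+:6][O-:9].CC(=O)[C:3]#[CH:5]>>CC(=O)[c:8]1[n:6][o:9][c:3](C(C)=O)[cH:5]1`, an acetyl group sits on C8 and a second acetyl group on C3, while C5 carries a hydrogen. The step drawn here, read from left to right, is a 1,3-dipolar cycloaddition of a nitrile oxide to an alkyne. The nitrile oxide on the left is acetyl nitrile oxide, a chain of C8, N6 and O9 in which C8 is triple-bonded to N6, N6 carries a formal positive charge and O9 a formal negative charge. The alkyne is a terminal alkyne, whose triple bond joins C3, the carbon attached to the acetyl carbonyl, to C5, the end carbon. The product on the right is one neutral molecule, a diacetyl isoxazole: a five-membered ring of C8, N6, O9, C3 and C5, with nitrogen and oxygen adjacent. Two new bonds are drawn: C8-C5 forms between the nitrile oxide carbon and the hydrogen-bearing alkyne carbon, and O9-C3 forms between the oxygen and the acetyl-bearing alkyne carbon. The two acetyl groups end on ring carbons separated by C5. No triple bond stands on the right: C8-N6 and C5-C3 are ring bonds there, and the formal charges on N6 and O9 are gone. By reaction energy is meant the difference between the separate, relaxed molecules of the two sides; the comparison is of electronic energies in the gas phase; both levels are run on one set of geometries, from B3LYP-D3(BJ)/def2-SVP. At B3LYP/def2-SVP this step's reaction energy is -82.1 kcal/mol; at B3LYP-D3(BJ)/def2-SVP it is -87.4 kcal/mol: a shift of -5.3 kcal/mol. In this class, with 231 steps counted, the shift has its median at -7.0 kcal/mol; -8.5 kcal/mol to -5.4 kcal/mol holds eight of ten; among those counted, this step lies over that span. As to a further step of the class, the class's rule gives its reaction energy at B3LYP-D3(BJ)/def2-SVP as the one at B3LYP/def2-SVP less 7.0 kcal/mol, with a margin of 1.6 kcal/mol, as far as that span reaches from the median; the margin tells how well the one level can stand in for the other in this class, not how accurate either is. This step by the rule: -82.1 kcal/mol less 7.0 kcal/mol comes to -89.1 kcal/mol, where B3LYP-D3(BJ)/def2-SVP gives -87.4 kcal/mol; the difference, 1.7 kcal/mol, is outside the margin.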